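`C1CC[CH:9]=[N+:7]([O-:2])C1.CS(=O)(=O)[C:1]#[N:5]`

I begin with the ring where the bonds change: O2, N7, C9, N5 and C1. I write the step down as drawn: `C1CC[CH:9]=[N+:7]([O-:2])C1.CS(=O)(=O)[C:1]#[N:5]>>CS(=O)(=O)[C:1]1=[N:5][C@H:9]2CCCC[N:7]2[O:2]1`. The step drawn here, read from left to right, is a 1,3-dipolar cycloaddition of a nitrone to a cyano group. I fix the roles now: partner A is `[O-:2][N+:7]1=[CH:9]CCCC1`, which bears O2, N7 and C9, and partner B is `CS(=O)(=O)[C:1]#[N:5]`, which bears C1 and N5.

Now I read the structures. The ring of partner A has six members, four of them methylene groups. C9 is double-bonded to N7 and carries one hydrogen. O2 carries the formal minus charge and N7 the formal plus. In partner B, C1 bears the sulfonyl group with its methyl, and N5 is the bare end of the cyano group.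

Two bonds form: C9-N5 and O2-C1. C9-N7 drops to a single bond. N5-C1 is drawn triple on the left and double on the right. Nothing leaves either molecule. The new ring shares C9-N7 with the old ring.

That leaves my questions. How long are the new contacts at the saddle point? How far has each bond come? Which partner gives electrons? What does the shape cost? How high is the climb?

I take the geometry. The optimised saddle point has C9-N5 at 2.16 Å and O2-C1 at 1.69 Å at the transition state. I set beside these C9-N5 at 1.47 Å at the product end of the path and O2-C1 at 1.35 Å.

Lengths alone leave me short, and I turn to bond orders. Here the charges are IAO charges and the bond orders are of Wiberg's kind, in the IAO basis, at B3LYP-D3(BJ)/def2-SVP. For the new bonds, the bond order of C9-N5 at the transition state, 0.34, is smaller than that of O2-C1, 0.57. In terms of progress, C9-N5 stands at 34% of its change in bond order at the transition state, and O2-C1 stands at 51% of its change in bond order. I note on average the two forming bonds stand at 42% of their change in bond order. The bonds already present show a C9-N7 bond order of 1.40, an N5-C1 bond order of 2.36 and an O2-N7 bond order of 1.07.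

Where on the path am I? The transition state is central, and the path has a single stage.

Next come the energies, and I state the terms once: energies are given in electronic energy with zero-point energy at PBE0-D3(BJ)/def2-SVP//B3LYP-D3(BJ)/def2-SVP in the gas phase and a barrier is counted from the separated molecules, unless something else is named.

Which way does charge run? Partner A has given up 0.23 e of charge at the transition state, and partner B has taken up 0.23 e of charge at the transition state. I check the orbitals: the gap from the HOMO of partner A to the LUMO of partner B at B3LYP-D3(BJ)/def2-SVP, 4.3 eV, is smaller than the gap from the HOMO of partner B to the LUMO of partner A at B3LYP-D3(BJ)/def2-SVP, 8.8 eV.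

What does bending each partner cost? Taking the two in turn, the electronic distortion energy of partner B at B3LYP-D3(BJ)/def2-SVP in the gas phase, 9.8 kcal/mol, is smaller than that of partner A, 21.3 kcal/mol. Opposite those costs stands an electronic interaction energy of -35.1 kcal/mol between the two distorted partners at the transition state at B3LYP-D3(BJ)/def2-SVP in the gas phase.

How high is the saddle point? The calculation gives a -4.5 kcal/mol barrier above the separated molecules, in electronic energy with zero-point energy at PBE0-D3(BJ)/def2-SVP//B3LYP-D3(BJ)/def2-SVP in the gas phase. For the climb out of the complex I take a 10.6 kcal/mol barrier above the complex of the two partners, in electronic energy with zero-point energy at PBE0-D3(BJ)/def2-SVP//B3LYP-D3(BJ)/def2-SVP in the gas phase. The depth of the complex is no sharp number here: in a double-zeta basis close partners borrow each other's basis functions, and that lowers both the complex and the transition state by a few kcal/mol against the separated molecules. The minus sign means that the saddle point lies below the separated molecules, which first bind to a complex 15.1 kcal/mol below them.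

Where does the step end? I close the step with a reaction energy that comes to -36.3 kcal/mol between the separate, relaxed molecules of the two sides, in electronic energy with zero-point energy at PBE0-D3(BJ)/def2-SVP//B3LYP-D3(BJ)/def2-SVP in the gas phase. For steps of this kind the more reliable ωB97M-V/def2-TZVP puts the reaction energy about 6 kcal/mol higher than PBE0-D3(BJ)/def2-SVP does, which would make it about -30 kcal/mol with zero-point energy for this step.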